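What sits on the reacting atoms of `Fc1cc(F)cc([C:6](=[CH2:2])/[CH:4]=[CH:3]\[CH3:8])c1`? C6 carries the difluorophenyl ring and the methylene end C2. C8 is a methyl carbon on C3, and H8 is one of its hydrogens. The chain runs from C8 through C3, C4 and C6 to C2. To reach `Fc1cc(F)cc(/[C:6]([CH3:2])=[CH:4]/[CH:3]=[CH2:8])c1`, H8-C8 breaks and H8-C2 forms. In the same step C8-C3 rises to a double bond, C4-C6 rises to a double bond, C3-C4 drops to a single bond and C6-C2 drops to a single bond. The bond between C6 and the ring stays as drawn.

How high should the saddle point lie? The forecaster reasoned that a carbon-hydrogen bond would have to be given up to a large extent while the new one is still incomplete. It reasoned that the ring on C6 could help the delocalised chain only slightly, since C6 bears neither the departing nor the arriving hydrogen. The barrier was expected a shade under that of the unsubstituted parent. For the reaction energy, the forecaster argued that conjugation would survive on both sides. It thought that the trisubstituted double bond next to the ring should tip the balance mildly toward the product.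

Before any number, what does it refer to? Here barriers are counted from the reactant at its lowest located minimum; unless something else is named they are given in electronic energy, in the gas phase, at ωB97M-V/def2-TZVP//B3LYP-D3(BJ)/def2-SVP. On that footing the calculation finds a barrier of 36.8 kcal/mol in electronic energy above the reactant at its lowest located minimum at ωB97M-V/def2-TZVP//B3LYP-D3(BJ)/def2-SVP in the gas phase. The height of the saddle point: the blind forecast of 35.0 kcal/mol for the barrier in electronic energy above the reactant at its lowest located minimum at ωB97M-V/def2-TZVP//B3LYP-D3(BJ)/def2-SVP in the gas phase came out 1.8 kcal/mol too low, which counts as a hit. The blind forecast of -3.0 kcal/mol for the reaction energy in electronic energy between the separate, relaxed molecules of the two sides at ωB97M-V/def2-TZVP//B3LYP-D3(BJ)/def2-SVP in the gas phase came out 0.8 kcal/mol too low, which counts as a hit.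

What comes beside the bare electronic energy? With the vibrational ground level included, going from electronic energy to electronic energy with zero-point energy at B3LYP-D3(BJ)/def2-SVP in the gas phase lowers the barrier, counted from the reactant at its lowest located minimum, by 2.6 kcal/mol. The enthalpy of activation is the heat content of the saddle point above that of the reactant, thermal terms included. For this step, going from electronic energy to enthalpy at B3LYP-D3(BJ)/def2-SVP in the gas phase lowers the barrier, counted from the reactant at its lowest located minimum, by 3.3 kcal/mol. The harmonic treatment yields a barrier of 35.1 kcal/mol in free energy (harmonic, 1 atm) above the reactant at its lowest located minimum at ωB97M-V/def2-TZVP//B3LYP-D3(BJ)/def2-SVP in the gas phase. Treating the soft vibrations separately leaves a barrier of 34.9 kcal/mol in free energy (low modes after Grimme, 1 atm) above the reactant at its lowest located minimum at ωB97M-V/def2-TZVP//B3LYP-D3(BJ)/def2-SVP in the gas phase. At the other standard state one obtains a barrier of 34.9 kcal/mol in free energy (low modes after Grimme, 1 M) above the reactant at its lowest located minimum at ωB97M-V/def2-TZVP//B3LYP-D3(BJ)/def2-SVP in the gas phase.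

And from where is the count taken? Followed back along the path, the saddle point shows a barrier of 37.0 kcal/mol in electronic energy above the minimum at the reactant end of the path at ωB97M-V/def2-TZVP//B3LYP-D3(BJ)/def2-SVP in the gas phase.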